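Which bonds does this step form and break between its two molecules, and what does it build?

On the left of `C[C:6](=[O:8])[CH:10]=[C:5]=[O:2].C[C:3](CCC#N)=[O:7]>>C[C:6]1=[CH:10][C:5](=[O:2])[O:7][C@@:3](C)(CCC#N)[O:8]1`, C6 carries a methyl group and the oxygen O8, C10 carries one hydrogen and stands between C6 and C5, and C3 carries a methyl group, the oxygen O7 and a chain of two methylene groups that ends in the cyano group.

As drawn, from left to right, this step is a [4+2] cycloaddition of an alpha-oxoketene with a carbonyl compound to a 1,3-dioxin-4-one.

One molecule on the left, `C[C:6](=[O:8])[CH:10]=[C:5]=[O:2]`, is a ketene whose end carbon C5 is double-bonded to both C10 and O2, with a ketone at C6. The other, `C[C:3](=[O:7])CCC#N`, is a ketone at C3. The right side holds the single molecule `C[C:6]1=[CH:10][C:5](=[O:2])[O:7][C@@:3](C)(CCC#N)[O:8]1`. Two bonds form: O8-C3 and C5-O7 are new. No link between atoms of the left side is gone on the right. The new bonds close a six-membered ring of C6, C10, C5, O7, C3 and O8. C3-O7 drops to a single bond, as do O8-C6 and C10-C5, and C6-C10 rises to a double bond. In the ring, C5 is a carbonyl carbon with O2 outside the ring. C3 now carries the ring oxygens O7 and O8 beside its methyl group and its chain, and it is drawn with one defined configuration.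

The geometries come from B3LYP-D3(BJ)/def2-SVP and stay the same at both levels; electronic energies in the gas phase are used throughout; each reaction energy is taken between the separate, relaxed molecules of the two sides.

From B3LYP/def2-SVP to B3LYP-D3(BJ)/def2-SVP this step's reaction energy goes from -23.6 kcal/mol to -31.8 kcal/mol: the reaction energy shifts by -8.2 kcal/mol.

Among the 473 steps counted for this class, the shift has a median of -6.1 kcal/mol, eight of ten from -7.6 kcal/mol to -4.3 kcal/mol; this step is among those counted and lies under that span.

Given a further step of the class, the reaction energy at B3LYP-D3(BJ)/def2-SVP is estimated as the one at B3LYP/def2-SVP less 6.1 kcal/mol, give or take 1.8 kcal/mol (how far the span above reaches from its median); the margin is on the shift between the two levels alone, not on how accurate either level is.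

This step by the rule: -23.6 kcal/mol less 6.1 kcal/mol comes to -29.7 kcal/mol, against -31.8 kcal/mol at B3LYP-D3(BJ)/def2-SVP, 2.1 kcal/mol away, outside the margin.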